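Two bonds have to be made in `[CH2:2]=[S+:7][O-:4].C/[CH:5]=[CH:9]\c1cccc([N+](=O)[O-])c1>>C[C@H:5]1[CH2:2][S:7][O:4][C@H:9]1c1cccc([N+](=O)[O-])c1`, C2-C5 and O4-C9. As drawn, from left to right, this step is a 1,3-dipolar cycloaddition of a sulfine (a thiocarbonyl oxide) to an alkene. As for breaking, the drawing shows no pair of atoms that comes apart: C2-S7 drops to a single bond, and C5-C9 drops to a single bond. The sulfine on the left is a chain of three atoms, C2, S7 and O4. C2 is a methylene end with two hydrogens, S7 in the middle carries a formal positive charge, and O4 at the far end carries a formal negative charge. The alkene's double-bonded carbons, C5 and C9, lie in an open chain and have one hydrogen each. C5 also carries a methyl group, and C9 carries a phenyl ring with a nitro group in the meta position. The methyl group and the phenyl ring are drawn cis across the double bond. On the right stands a single molecule, a saturated five-membered ring made up of C2, S7, O4, C9 and C5, with sulfur and oxygen as neighbours. The methylene carbon C2 now links S7 to the methyl-bearing carbon, and O4 links S7 to the carbon that bears the aryl ring. S7 and O4 carry no formal charge in this ring. C5 and C9 are both drawn as stereocentres, each with a defined configuration. All energies are electronic energies in the gas phase; one set of geometries, optimised at B3LYP-D3(BJ)/def2-SVP, serves both levels; a reaction energy is the difference between the separate, relaxed molecules of the two sides. This step's reaction energy reads -37.2 kcal/mol at B3LYP/def2-SVP and -44.6 kcal/mol at B3LYP-D3(BJ)/def2-SVP: the reaction energy shifts by -7.4 kcal/mol. Over 512 counted steps of this class, the shift has a median of -9.6 kcal/mol, eight of ten from -11.6 kcal/mol to -7.4 kcal/mol; this step is among those counted and lies at the upper end of that span. With a further step of this class in hand, take 9.6 kcal/mol off the value at B3LYP/def2-SVP, and the result estimates that step's reaction energy at B3LYP-D3(BJ)/def2-SVP; 2.2 kcal/mol is the margin, as far as that span reaches from the median; what the margin covers is the shift's spread among the counted steps, not the error of either level. This step by the rule: -37.2 kcal/mol less 9.6 kcal/mol comes to -46.8 kcal/mol, where B3LYP-D3(BJ)/def2-SVP gives -44.6 kcal/mol, a gap of 2.2 kcal/mol, inside the margin. The def2-SVP basis is too small for the bonds of oxidised sulfur. On the same geometries the more reliable ωB97M-V/def2-TZVP gives this step a reaction energy of -36.4 kcal/mol.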